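The forecaster thought at once of an alkyl shift between neighbours. I start the same way, from the drawing. The reactant is `[H]/N=C(/C)[N+:3](N)([O-:9])[CH2:8]C`. N3 carries a formal positive charge and O9 a formal negative one. N3 is bonded to four things: the amidine carbon, an amino group, O9 and the ethyl carbon C8. The product is `[H]/N=C(/C)[N:3](N)[O:9][CH2:8]C`. There the ethyl group hangs on O9 and the formal charges are gone. Two bonds change. C8-N3 breaks. C8-O9 forms. The nitrogen-oxygen bond is drawn in both structures. I commit to that bookkeeping and move on.

Now the reasoning from the structures alone. The forecaster pictured C8 bridging N3 and O9 on its way across. It reasoned that a saturated carbon bound in part to both heteroatoms at once should cost a good deal of energy. The forecaster argued that the ethyl group has no pi system to spread out a transient electron deficiency at the migrating carbon. Against that, the forecaster thought the amino group and the amidine carbon would help N3 take back electron density as the carbon leaves. It reasoned that this help should ease the loosening of the carbon-nitrogen bond, and it expected the barrier to come down accordingly.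

On geometry, the forecaster expected both partial bonds to be stretched and of roughly equal length. It reasoned that the bridge should be nearly symmetric, so that bond loss and bond gain at the carbon would balance. The breaking bond was expected to be marginally the shorter of the two. The forecaster thought the release of energy might pull the saddle point toward the reactant, but it judged that the symmetric bridge should decide the matter. The saddle point was therefore expected to be central.

That is the whole forecast. Now I go to the computed structures, geometry before energy.

I take the breaking bond. The optimised reactant has a C8-N3 distance of 1.51 Å at the reactant end of the path. At the top of the path the calculation finds a C8-N3 distance of 1.85 Å at the transition state. On that length, the forecast of 2.00 Å for C8-N3 was 0.15 Å too long, which counts as a hit.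

Next the forming bond. The saddle point shows a C8-O9 distance of 1.95 Å. The forecast of 2.05 Å for C8-O9 was 0.10 Å too long, which counts as a hit. The new bond ends with a C8-O9 distance of 1.43 Å at the product end of the path.

Is this a true saddle point for the shift? The frequency analysis has a single imaginary frequency of 872i cm-1. I look at what moves in that mode: of the stretching of the two forming and breaking bonds in the imaginary mode, C8-O9 makes up 48%. For the other bond, of the stretching of the two forming and breaking bonds in the imaginary mode, C8-N3 makes up 52%.

How far have the bonds come? I need a convention: by bond order is meant the Wiberg bond order in the IAO basis, by charge the IAO charge, at B3LYP-D3(BJ)/def2-SVP. With it, C8-N3 stands at 50% of its change in bond order at the transition state. Likewise, C8-O9 stands at 32% of its change in bond order. Averaged, the two forming and breaking bonds have made 41% of their change in bond order on average. As for where the saddle point lies on the path, the blind forecast that the transition state would be central holds: the saddle point is central.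

One look at the charges, each atom beside its own starting value. N3 goes from 0.32 e on N3 at the reactant end of the path to 0.12 e on N3 at the transition state. C8 goes from -0.14 e on C8 at the reactant end of the path to 0.01 e on C8 at the transition state.

Last, the energies. The convention: unless something else is named, an energy here is an electronic energy at ωB97M-V/def2-TZVP on geometries from B3LYP-D3(BJ)/def2-SVP in the gas phase, and a barrier is counted from the minimum at the reactant end of the path. From end to end the step has a -13.2 kcal/mol reaction energy in electronic energy between the minima at the two ends of the path at ωB97M-V/def2-TZVP//B3LYP-D3(BJ)/def2-SVP in the gas phase. The climb to the saddle point comes out as a barrier of 57.9 kcal/mol in electronic energy above the minimum at the reactant end of the path at ωB97M-V/def2-TZVP//B3LYP-D3(BJ)/def2-SVP in the gas phase. Set against this value, the blind forecast of 35.0 kcal/mol for the barrier in electronic energy above the minimum at the reactant end of the path at ωB97M-V/def2-TZVP//B3LYP-D3(BJ)/def2-SVP in the gas phase was 22.9 kcal/mol too low.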